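Student: In the rearrangement of `CC(=O)O/C=C\N` to `C[C@H](N)[C@@H]1OC1=O`, which bonds change, and in what sequence do they do it?

Tutor: Start with the list of bonds, read from the labelled reaction `N/[CH:9]=[CH:2]\O[C:3](=O)[CH3:1]>>N[C@H:9]([C@@H:2]1O[C:3]1=O)[CH3:1]`. C1-C9 forms. C3-C2 forms as well. C1-C3 breaks. In the starting material `N/[CH:9]=[CH:2]\O[C:3](=O)[CH3:1]`, C1 is the methyl carbon and it sits on the carbonyl carbon C3. C3 is tied through the ester oxygen to C2, and C2 is doubly bonded to C9, the carbon that carries the amino group. In the product `N[C@H:9]([C@@H:2]1O[C:3]1=O)[CH3:1]`, the methyl group stands on C9, and C2, the ester oxygen and C3 make up a ring of three atoms. C2-C9 drops to a single bond. The four reacting atoms C1, C3, C2 and C9 form a ring of four atoms at the transition state.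

The drawings leave several things open. Do the bonds change all at once or one by one? Where on the path does the transition state lie? How high is the barrier?

Two conventions come in here, and they apply to everything below. On the bonds, by bond order is meant the Wiberg bond order in the IAO basis. On the energies, the level is B3LYP-D3(BJ)/def2-SVP in the gas phase and the energies are given in electronic energy, unless something else is named; a barrier is counted from the minimum at the reactant end of the path.

Now walk along the path from the reactant end. At the opening stop, look at the distance between the carbonyl carbon and C2, and check whether the methyl group is still attached to its original partner: at 25% of the stretch of the path in which the bonds change the electronic energy at B3LYP-D3(BJ)/def2-SVP in the gas phase is 48.9 kcal/mol above the minimum at the reactant end of the path, with C1-C9 at 2.69 Å (bond order 0.00), C3-C2 at 1.69 Å (0.47), C1-C3 at 1.52 Å (0.98).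

Next, look for the top of the climb. In the calculation the transition state lies at 63% of the stretch of the path in which the bonds change. There the methyl carbon is the atom to watch, placed between the carbon it leaves and the carbon it goes to: at 63% of the stretch of the path in which the bonds change the electronic energy at B3LYP-D3(BJ)/def2-SVP in the gas phase is 95.4 kcal/mol above the minimum at the reactant end of the path, with C1-C9 at 2.32 Å (bond order 0.29), C3-C2 at 1.46 Å (0.88), C1-C3 at 1.94 Å (0.50).

Now your question on the sequence can be taken up. For the two new bonds, along the path C1-C9 lags behind C3-C2. Along the path C1-C3 lags behind C3-C2.

Then go on to the product end and look at the same three distances once again, above all at where the methyl carbon now stands: at 97% of the stretch of the path in which the bonds change the electronic energy at B3LYP-D3(BJ)/def2-SVP in the gas phase is 55.1 kcal/mol above the minimum at the reactant end of the path, with C1-C9 at 1.91 Å (bond order 0.86), C3-C2 at 1.44 Å (0.93), C1-C3 at 2.39 Å (0.03).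

What remains is the height of the barrier. The path itself has a 95.4 kcal/mol barrier in electronic energy above the minimum at the reactant end of the path at B3LYP-D3(BJ)/def2-SVP in the gas phase. Single-point energies on the same geometries yield a 95.7 kcal/mol barrier in electronic energy above the minimum at the reactant end of the path at ωB97M-V/def2-TZVP//B3LYP-D3(BJ)/def2-SVP in the gas phase.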